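I start with what is drawn. The two molecules are `O[CH:3]=[O:9]` and `C[CH2:5][OH:6]`. C3 carries a hydroxyl group, one hydrogen and a double bond to O9. C5 carries a methyl group, the hydrogen H5 and the oxygen O6, and O6 carries H6.

Now the products, `C[CH:5]=[O:6]` and `O[CH2:3][OH:9]`. H5 has gone from one carbon to the other. H6 has gone from one oxygen to the other. I write the bonds down one by one. C5-H5 breaks. H5-C3 forms. O6-H6 breaks. H6-O9 forms. C5-O6 rises to a double bond. C3-O9 drops to a single bond. Two hydrogens change hands in the same step.

I count the reacting atoms: C5, H5, C3, O9, H6, O6. At the saddle point they form a ring of six atoms.

The saddle point and the minima on both sides were optimised at B3LYP-D3(BJ)/def2-SVP. Each further level is a single point on those geometries.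

How high is the barrier at the geometry's own level? How much does the number move when the level changes? I need a convention before any energy: barriers are counted from the separated molecules; unless something else is named they are given in electronic energy, in the gas phase, at B3LYP-D3(BJ)/def2-SVP.

The geometry's own level comes first, and the calculation gives a barrier of 30.6 kcal/mol in electronic energy above the separated molecules at B3LYP-D3(BJ)/def2-SVP in the gas phase. For the way across to the products it gives a reaction energy of 15.3 kcal/mol in electronic energy between the separate, relaxed molecules of the two sides at B3LYP-D3(BJ)/def2-SVP in the gas phase.

Next I keep the functional and the basis set and take the dispersion term away. The calculation then gives a barrier of 34.0 kcal/mol in electronic energy above the separated molecules at B3LYP/def2-SVP//B3LYP-D3(BJ)/def2-SVP in the gas phase. Set beside the geometry's own level, at B3LYP-D3(BJ)/def2-SVP, in electronic energy, the D3(BJ) dispersion term lowers the barrier, counted from the separated molecules, by 3.4 kcal/mol. The products come out with a reaction energy of 15.2 kcal/mol in electronic energy between the separate, relaxed molecules of the two sides at B3LYP/def2-SVP//B3LYP-D3(BJ)/def2-SVP in the gas phase.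

Then I change functional and basis set. There the calculation gives a barrier of 37.3 kcal/mol in electronic energy above the separated molecules at M06-2X/def2-TZVP//B3LYP-D3(BJ)/def2-SVP in the gas phase. For the products it gives a reaction energy of 13.6 kcal/mol in electronic energy between the separate, relaxed molecules of the two sides at M06-2X/def2-TZVP//B3LYP-D3(BJ)/def2-SVP in the gas phase. What is the shift of the barrier against the geometry's own level? By the calculation, going from B3LYP-D3(BJ)/def2-SVP to M06-2X/def2-TZVP//B3LYP-D3(BJ)/def2-SVP, in electronic energy in the gas phase, raises the barrier, counted from the separated molecules, by 6.7 kcal/mol.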